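What has to happen to the bonds of this four-membered ring before it can open, and at what cost?

The step as drawn is `O=[N+]([O-])c1cccc([C@@H:4]2[CH2:6][CH:3]=[N:2]2)c1>>O=[N+]([O-])c1cccc(/[CH:4]=[N:2]\[CH:3]=[CH2:6])c1`.

The step drawn here, read from left to right, is a four-electron ring opening of a 1-azetine.

The reactant carries a four-membered ring with one nitrogen in it. C4 bears one hydrogen and the aryl ring, whose nitro group stands meta to C4. C6 is a methylene group between C4 and C3, and C3 carries one hydrogen and a double bond to N2. On the right, an open chain runs from the aryl ring through C4, N2 and C3 to C6. One bond breaks, C6-C4. C6-C3 rises to a double bond, N2-C4 rises to a double bond, and C3-N2 drops to a single bond.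

How far has C6-C4 stretched at the saddle point? The optimised ring shows C6-C4 measuring 1.57 Å at the reactant end of the path, against C6-C4 measuring 2.16 Å at the transition state.

How far have the four changing bonds moved? By bond order is meant the Wiberg bond order in the IAO basis, by charge the IAO charge, at B3LYP-D3(BJ)/def2-SVP. The ring bond carries a bond order of 0.53 for C6-C4 at the transition state. C6-C4 stands at 47% of its change in bond order. The other three changing bonds show a bond order of 1.32 for C6-C3, a bond order of 1.31 for N2-C4 and a bond order of 1.61 for C3-N2.

Does charge pile up at one end of the breaking bond? The calculation places -0.29 e on C6 at the reactant end of the path and -0.34 e on C6 at the transition state. The partner atom shows 0.01 e on C4 at the reactant end of the path and 0.05 e on C4 at the transition state.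

Where between reactant and product does this structure lie? The saddle point is central.

Does the path pause anywhere on its way? The path has a single stage.

What does it cost to reach the saddle point? The level is ωB97M-V/def2-TZVP//B3LYP-D3(BJ)/def2-SVP in the gas phase and the energies are given in free energy (harmonic, 1 M), unless something else is named; a barrier is counted from the minimum at the reactant end of the path. The climb comes out as a barrier in free energy (harmonic, 1 M) above the minimum at the reactant end of the path at ωB97M-V/def2-TZVP//B3LYP-D3(BJ)/def2-SVP in the gas phase that comes to 37.8 kcal/mol.

Where does the step end? The open chain stands at a reaction energy of -2.6 kcal/mol in free energy (harmonic, 1 M) between the minima at the two ends of the path at ωB97M-V/def2-TZVP//B3LYP-D3(BJ)/def2-SVP in the gas phase.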